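Let us put the reaction on the board: `c1coc(-c2n(C)c3[n:4]cnc(NC(=O)Nc4ccc(cc4)C)c3n2)c1.[CH3:5][Br:6]>>c1c(NC(=O)Nc2nc[n+:4](c3c2nc(n3C)-c2occc2)[CH3:5])ccc(C)c1.[Br-:6]`. In the substrate N4 is a ring nitrogen with two ring neighbours: a carbon carrying one hydrogen, and a ring-fusion carbon. That fusion carbon also carries the ring nitrogen with its methyl group. The urea arm and the furan ring stand on other ring carbons, neither of them bonded to N4. In the bromomethane C5 carries three hydrogens and Br6. In the products N4 bears C5 and a formal positive charge, and Br6 is bromide. So N4-C5 forms and C5-Br6 breaks. The change drawn is a halide displacement at carbon by a pyridine-type nitrogen.

How high is the barrier of this step? And which number do we mean when we say "the barrier": which kind of energy, and which zero? Let us fix our convention: the zero is the isolated molecules, in gas-phase electronic energy, unless noted. Both geometries and energies were obtained with OrbMol v2, a neural network potential. The saddle point of this step has a 31.6 kcal/mol barrier above the isolated molecules, in electronic energy. The path was traced from one starting conformer.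

Now we go from the bare electronic energy to free energy, and the soft vibrations need a word. The treatment of low modes after Grimme gives each vibration an entropy between that of a harmonic oscillator and that of a free rotor, closer to the rotor the softer the vibration, while zero-point energy and enthalpy stay harmonic. With that treatment the same saddle point has a 44.4 kcal/mol barrier above the separate molecules, in free energy (Grimme's treatment of low modes, 1 atm and 298 K). The barrier from the isolated molecules rises by 12.8 kcal/mol when free energy takes the place of electronic energy.

Now the zero. Where do we put it: with the two molecules apart, or with the two held together as one minimum? The computation gives a 35.4 kcal/mol barrier above the partners' complex, in electronic energy. The electronic barrier is 3.8 kcal/mol higher from the two partners' complex than from the separated molecules. For free energy we have a 37.7 kcal/mol barrier above the partners' complex, in free energy. The potential mimics ωB97M-V with def2-TZVPD.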